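`c1cc([C@@H:6]([CH3:4])[O:1][CH:5]=[O:8])ccn1>>c1cc([CH:6]=[CH2:4])ccn1.[O:1]=[CH:5][OH:8]`

`Fc1ccccc1[C@@H:6]([CH3:4])[O:1][CH:5]=[O:8]>>Fc1ccccc1[CH:6]=[CH2:4].[O:1]=[CH:5][OH:8]`

The two reactions drawn here belong to one class: read from left to right, each is an ester pyrolysis (syn elimination of an acid from a carboxylic or carbonic ester).

The single change between the two structures is the aromatic group on C6: a 4-pyridyl group in the 4-pyridyl member and a 2-fluorophenyl group in the 2-fluorophenyl member. Each reactant is a formate ester. C6 carries a hydrogen, the methyl carbon C4, the aromatic group and the ester oxygen O1, and O1 is joined to the formyl carbon C5, which holds the carbonyl oxygen O8. In both reactions O8 takes H4 from the methyl carbon: H4-O8 forms and H4-C4 breaks. C6-O1 breaks in the same step. C4-C6 rises to a double bond, O1-C5 rises to a double bond, and C5-O8 drops to a single bond. At the transition state the reacting atoms form a ring of six atoms. The aromatic group is bonded directly to C6, a reacting atom. In the 4-pyridyl group the ring nitrogen lies opposite the ring carbon bonded to C6; in the 2-fluorophenyl group the fluorine stands on a ring carbon next to that one. The products are formic acid, built from H4, O8, C5 and O1, and an alkene in which C4 and C6 form a vinyl group on the aromatic ring.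

The barriers are told at B3LYP-D3(BJ)/def2-SVP, in the gas phase, all of them; one set of geometries, from B3LYP-D3(BJ)/def2-SVP, serves both kinds of energy, and the harmonic frequencies come from there too; which barrier is the lower is said only for gaps over 1.0 kcal/mol; the two barriers have one kind of zero: the reactant at its lowest located minimum; a zero-point-corrected energy holds the electronic energy and the zero-point energy of the harmonic vibrations. The 4-pyridyl member comes to a barrier of 44.9 kcal/mol in electronic energy, the 2-fluorophenyl member to one of 43.5 kcal/mol; the 2-fluorophenyl member's is the lower by 1.4 kcal/mol. In the zero-point-corrected energy the calculation gives 40.5 kcal/mol for the 4-pyridyl member and 39.0 kcal/mol for the 2-fluorophenyl member; the 2-fluorophenyl member's is the lower by 1.5 kcal/mol. The 4-pyridyl member's barrier moves by -4.4 kcal/mol from electronic energy to the zero-point-corrected energy, the 2-fluorophenyl member's by -4.5 kcal/mol; taken as the 2-fluorophenyl member's barrier less the 4-pyridyl member's, the gap is -1.4 kcal/mol in electronic energy and -1.5 kcal/mol in the zero-point-corrected energy, a move of 0.1 kcal/mol. Taking the counted pairs of the class together, 157 pairs of 169 reactions, the median size of a barrier's move is 4.6 kcal/mol, that of a gap's move 0.2 kcal/mol; 0.4 kcal/mol or less holds for eight of ten gaps; among the 105 pairs with a called gap in electronic energy the order is the same in the zero-point-corrected energy for 102, the other way round for none and too close to call for 3; this pair is one of those counted. Where a further pair of the class comes in, take the gap in electronic energy as the estimate of the gap in the zero-point-corrected energy, usually to within 0.4 kcal/mol; a barrier by itself moves by 4.6 kcal/mol in the median, at least twice as far as a gap (0.2 kcal/mol); these numbers leave aside how near the harmonic treatment comes to the truth. Worked on this pair: a move of 0.1 kcal/mol, within the 0.4 kcal/mol that eight of ten keep; the pair's order holds: the 2-fluorophenyl member has the lower barrier in electronic energy and in the zero-point-corrected energy.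

How often such an estimate holds was counted on some computed cases of the class; for further cases it may hold less often.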